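How high is the barrier for the conformational step in the molecule drawn here?

`c1cc(nc[c:3]1[C@@H:1]1[O:2][CH2:5][C@@H:4]([N:9]([CH2:6][C@H](CCNC(=O)c2[nH]c3ccccc3c2)O)[CH2:8]1)[CH3:7])N`

The ring runs through C1, O2, C5, C4, N9 and C8, with O2 and N9 facing each other across it. C1 carries the aminopyridine ring through C3, C4 carries the methyl group C7, and N9 carries, through C6, a long chain bearing a hydroxyl group and ending in an indole amide. The moving part is the ring itself, C4-C5-O2-C1-C8-N9. No bond forms or breaks: this is a morpholine ring moving out of its chair. C7 on C4 is equatorial, C3 on C1 is axial and C6 on N9 is equatorial in the starting chair, and the path starts from this chair, which need not be the lower one. The structures and energies are those of OrbMol v2, which is a neural network potential.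

The forecaster took a plain morpholine as the parent and set its climb by torsional strain through a half-chair-like or envelope top, with soft torsions about the oxygen pulling one way and stiff carbon-oxygen bonds the other. The starting chair seemed somewhat strained already, though less than a cyclohexane, which the forecaster mistakenly put down to the oxygen bearing no axial hydrogen; the oxygen is next to C1, and it is N9 that lacks an axial hydrogen facing the pyridyl group. As the ring flattened around C1, the pyridyl group was pictured swinging outward toward a pseudo-equatorial place and giving up its contacts, and the cis pair across the ring seemed suited to a twist-boat, which promised some recovery at the top. Against this, the forecaster charged gauche crowding between C6 and C7 as the torsion about C4-N9 closed, which took back part of the gain. The hydroxyl on the chain might hydrogen-bond to N9 at both ends of the step, and that was taken to cancel. The forecaster therefore settled on a barrier a little under the parent's.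

Energies are gas-phase electronic energy, measured from the first minimum, unless said otherwise. The step costs a 5.8 kcal/mol barrier in electronic energy, alongside a barrier of 5.6 kcal/mol in free energy at 298 K, Grimme's treatment of low modes. The path began from one starting conformer. The forecast of 9.2 kcal/mol for the barrier in electronic energy proved 3.4 kcal/mol too high. The potential imitates ωB97M-V with def2-TZVPD. The two minima are a chair and a boat-like form. At the top the total pucker of the ring comes to 0.61 Å; it is 0.56 Å in the chair and 0.76 Å in the boat-like form. The angle sum at N9 reads 333° at the top, against about 340° in the chair and about 340° in the boat-like form. End minus start comes to 0.6 kcal/mol in electronic energy, and the two count as level. In free energy at 298 K the end lies at 0.2 kcal/mol against the start. The opposite chair lies beyond this step and was not computed.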